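Take a look at the reaction as drawn: `Clc1ccccc1[C:6](/[CH:8]=[CH:5]\[CH:7]=[CH2:9])=[CH2:3]>>Clc1ccccc1[C:6]1=[CH:8][CH:5]=[CH:7][CH2:9][CH2:3]1`. What sits on the carbons that react? On C6 you find a benzene ring with a chlorine on the carbon next to the point of attachment, and this chlorophenyl group is the one substituent of the chain. C3 and C9 are the two ends of the chain, each a methylene end with two hydrogens, and C8, C5 and C7 carry one hydrogen apiece. As drawn, from left to right, this step is a 6 pi electrocyclic ring closure.

What is the reactant, then? It is an open chain of six carbons, running C3, C6, C8, C5, C7, C9, a conjugated triene with double bonds between C3 and C6, between C8 and C5, and between C7 and C9. At the middle double bond, C6 and C7 stand cis to each other. Which bonds change? The two ends of the chain meet: C9-C3 forms, and it is the one new bond. C6-C3 drops to a single bond. C5-C8 drops to a single bond as well, and C9-C7 drops to a single bond too. Meanwhile C8-C6 rises to a double bond, and C7-C5 rises to a double bond. No bond breaks, and every hydrogen stays on its carbon. The product is a cyclohexadiene: a new six-membered ring of carbon, in which C3 and C9 are neighbouring methylene groups and C6 still bears the chlorophenyl group.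

Barriers from the reactant at its lowest located minimum, in electronic energy, in the gas phase, on geometries optimised at B3LYP-D3(BJ)/def2-SVP. From M06-2X/def2-TZVP to ωB97M-V/def2-TZVP this step's barrier goes from 28.0 kcal/mol to 28.3 kcal/mol: by +0.3 kcal/mol. The class's own record, 171 steps computed alike: a median move of -0.4 kcal/mol, eight of ten from -1.0 kcal/mol to +0.2 kcal/mol: this step lies over the upper end of that span. A small median move, -0.4 kcal/mol: on a next step of this class computed alike allow for 0.6 kcal/mol around the barrier at M06-2X/def2-TZVP with the median added: so near the sum came to the barrier at ωB97M-V/def2-TZVP in eight of ten or more of these steps. On this step itself 28.0 kcal/mol with the median added gives 27.6 kcal/mol, 0.7 kcal/mol from the 28.3 kcal/mol at ωB97M-V/def2-TZVP: outside that allowance.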